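The question: which bonds change in `CC(C)O[C@@H:1]1[CH2:8][CH2:9][C:4]1=O>>CC(C)O[CH:1]=[C:4]=O.[CH2:8]=[CH2:9]`, and how high is the barrier of this step?

The reactant `CC(C)O[C@@H:1]1[CH2:8][CH2:9][C:4]1=O` carries an isopropoxy group on C1, attached through its ether oxygen, and beside C1 in the ring stands the carbonyl carbon C4. C1 also bears one hydrogen and is the single stereocentre of the molecule, while C8 and C9 are plain methylene groups with two hydrogens each and no substituent.

The step drawn here, read from left to right, is a [2+2] cycloreversion of a cyclobutanone to a ketene and an alkene.

The ring has four members, all carbon, joined in the sequence C1, C8, C9, C4 and back to C1. Of its four bonds, the two that open are opposite edges of the ring: C1-C8 breaks, and C9-C4 breaks. The other two edges stay and change their order: C1-C4 rises to a double bond, and C8-C9 rises to a double bond. The bonds outside the ring take no part as drawn: the carbonyl double bond at C4, the link from C1 to the ether oxygen and every carbon-hydrogen bond stand unchanged on both sides of the arrow, and each hydrogen stays on its carbon.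

One molecule on the left gives two on the right. One is the ketene `CC(C)O[CH:1]=[C:4]=O`, in which C1 now bears its hydrogen, the isopropoxy group and a double bond to C4, and C4 carries two double bonds, one to C1 and one to oxygen; the stereo mark at C1 is gone from the drawing. The other is ethene `[CH2:8]=[CH2:9]`, with C8 and C9 joined by the new double bond, each bearing two hydrogens.

Counted from the reactant at its lowest located minimum; in this class one molecule passes through the saddle point; all at B3LYP-D3(BJ)/def2-SVP, geometries and harmonic frequencies too, as an ideal gas at 298.15 K and 1 atm. Added here are the changes in zero-point energy and thermal enthalpy and the entropy term, which is minus the temperature times the change in entropy. 46.5 kcal/mol in electronic energy, 43.3 kcal/mol in free energy: a correction of -3.2 kcal/mol. The entropy term alone comes to -1.2 kcal/mol: a single molecule keeps its translation and nearly all its rotation on the way to the saddle point. Over 44 counted reactions of the class: a median of -1.9 kcal/mol, -2.7 kcal/mol to -1.4 kcal/mol for four in five; here it lies under that range. What to try on a further reaction of the class: take off 1.9 kcal/mol, allow a margin of 0.8 kcal/mol; at least four cases in five stayed inside that. What the median correction gives here, 44.6 kcal/mol, misses the computed 43.3 kcal/mol by 1.3 kcal/mol: outside the margin.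

How often such an estimate holds was counted on some computed cases of the class; for further cases it may hold less often.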